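`O=C1C=C[C@@:2]2([C:1](=[O:6])C([C@H]1C2)=C)[C:7]([NH:3][c:8]1c(F)cc(cc1)Br)=[O:4]`

Look first at what sits on either side of the bond that moves. On one side stands the carbonyl carbon C7, which carries O4 and is tied to the quaternary ring carbon C2. On the other stands N3, which carries H3 and the ring carbon C8 of a benzene ring with a fluorine beside the point of attachment and a bromine opposite it. Bonded to C2 is C1, a ketone carbon that carries O6, and both belong to a bicyclic cage that also holds an alkene, a second ketone and an exocyclic methylene. Here is the whole molecule: `O=C1C=C[C@@:2]2([C:1](=[O:6])C([C@H]1C2)=C)[C:7]([NH:3][c:8]1c(F)cc(cc1)Br)=[O:4]`. What kind of motion turns on C7-N3? The motion is a rotation around the bond from carbon to nitrogen in an N-aryl amide. No bond forms or breaks, and start and end are drawn alike. A neural network potential named OrbMol v2 provided both geometries and energies.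

The forecaster, with only the drawing in hand, read the start as an ordinary secondary anilide, with the aryl ring on the side of the carbonyl oxygen and H3 pointing toward the crowded C2, where it could reach O6 and touch the fluorine, and judged that form well stabilised. Turning about the axis, the forecaster reasoned, would break the overlap of the nitrogen lone pair with the carbonyl, a bond already somewhat weakened by the electron-poor halogenated ring drawing on the same lone pair. Crowding at C2 ought to lower the barrier a little, while the lost contact to O6 ought to raise it, and the forecaster took the two as nearly cancelling. For the end form the forecaster pictured the aryl ring pressed against the cage and twisted out of the amide plane, with H3 beside O4 gaining nothing, and judged it uphill by the usual price of such anilides plus a surcharge for the neighbour and the lost contact. At the transition state, the thinking ran, the axis bond would lose its double-bond character and the nitrogen would pyramidalise, stretching the bond.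

What did the calculation find? Before the turn C8 stands on the side of O4, and after the turn H3 does. The torsion angle O4-C7-N3-H3 runs from about 175° through 63° in the transition state to about 10°. The dihedral angle O4-C7-N3-C8 reads -71° in the transition structure, against about 0° before the turn and about -155° after the turn. At the saddle point C8 and H3 straddle the carbonyl plane and lean toward O4. And the axis itself? C7-N3 is 1.36 Å before the turn, 1.44 Å at the transition state and 1.38 Å after the turn. The guess of 1.43 Å for the axis at the saddle point was 0.01 Å too short. At the transition state the sum of the three bond angles at N3 comes to about 345°; it is 360° before the turn and 358° after the turn. C7-O4 passes from 1.22 Å before the turn to 1.20 Å in the transition state and to 1.21 Å after the turn. Now keep your eye on H3 and the ketone oxygen. The distance H3···O6 comes to 3.0 Å at the saddle, against 1.9 Å before the turn and 4.4 Å after the turn. Does anything else move along with the axis? The group joined through C2-C7 turns as well: the dihedral angle C1-C2-C7-O4 is about -155° before the turn, -96° in the transition state and about -45° after the turn. The potential stands in for ωB97M-V in def2-TZVPD. A turn about N3-C8 comes with the motion. The measure is gas-phase electronic energy, from the starting form, where nothing else is named. The turn costs a barrier of 17.3 kcal/mol in electronic energy. The path started from a single initial conformer. For the barrier in electronic energy the guess stood at 16.5 kcal/mol, 0.8 kcal/mol too low. The same climb comes to 16.8 kcal/mol as the free energy of activation at 298 K (Grimme's treatment of low modes). And where does the step finish? The step ends 10.1 kcal/mol above its start in electronic energy. The forecast of 5.5 kcal/mol for end minus start in electronic energy turned out 4.6 kcal/mol too low. The free energy of the step at 298 K comes to 9.7 kcal/mol. Your last figure is a barrier of 7.2 kcal/mol in electronic energy for the way back. Just one of the two paths over the top was calculated.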